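How much energy does this one step demand: `[CH2:5]=[CH:13][CH2:12][O:8][c:2]1[cH:6][cH:9][c:4]2[c:7]([n:10]1)c(cc(c2)-n1cc(Cl)nc1C)C>>n1(-c2cc([c:7]3[c:4](=[CH:9][C@@H:6]([CH2:5][CH:13]=[CH2:12])[C:2]([N:10]=3)=[O:8])c2)C)c(nc(Cl)c1)C`? In kind, the step is a Claisen shift of an allyl aryl ether.

Let us read the left side on the board. C2 belongs to the ring that holds N10, and it carries O8. O8 carries the allyl chain: C12 on oxygen, then C13, then the terminal methylene C5. Next to C2 stands C6, a ring carbon with one hydrogen, bonded onward to C9. The second ring shares C4 and C7 with the first. It bears a methyl group, on the carbon bonded to C7, and a chlorinated, methylated imidazole ring; neither group stands on a labelled atom.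

Now the right side. C6 carries a hydrogen and the allyl chain, joined through C5. C2 is a carbonyl carbon, and C12 is the terminal methylene. So we have one bond to make and one to break: C5-C6 forms and C12-O8 breaks. Around them, in the drawing, O8-C2, C13-C12, C9-C4 and C7-N10 each becomes double, while C6-C9, C2-N10 and C5-C13 each drops to a single bond.

What lengths do we keep in mind for the two main bonds? The reactant holds C12-O8 at 1.44 Å at the start of the path, and the product holds C5-C6 at 1.56 Å at the product end. Between those two pictures stands the saddle point. Its geometry shows 2.08 Å for C5-C6 and 2.12 Å for C12-O8 at the saddle.

How far has each bond changed in that picture? We need a scale: GFN2-xTB supplied the Wiberg bond orders. For the bond being made and the bond being broken, the computation finds a C5-C6 bond order of 0.40 at the saddle point and a C12-O8 bond order of 0.27. The allyl chain shows a C13-C12 bond order of 1.53 and a C5-C13 bond order of 1.40. Around the carbonyl carbon we read an O8-C2 bond order of 1.47 and a C2-N10 bond order of 1.25. The remaining ring bonds show a C6-C9 bond order of 1.31, a C9-C4 bond order of 1.44 and a C7-N10 bond order of 1.46.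

Back to our question, then. The neural network potential OrbMol v2 yielded the geometries and energies. Barriers count from the reactant-side minimum, as gas-phase electronic energy, unless said otherwise. The calculation puts this step at a barrier of 49.8 kcal/mol. And where does the step end? The product on the right comes with a reaction energy of 28.0 kcal/mol from start to end of the path. One initial conformer lies behind the barrier. The potential approximates ωB97M-V in def2-TZVPD. The energy of the saddle point was lowered by three tenths of a kcal/mol, to agree with DFT on similar steps.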